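The groups around the reacting carbons can be read straight off the drawing: `C(OC[CH:9]=[CH2:7])/[CH:2]=[CH:3]/[CH:4]=[CH2:5]>>C1OC[C@H:9]2[C@H:2]1[CH:3]=[CH:4][CH2:5][CH2:7]2`. The starting material has two unsaturated ends joined through an ether. At one end sits the diene, running from C2 through C3 and C4 to C5. C2 carries a methylene group, and that methylene is bonded to the ether oxygen. C3 and C4 bear one hydrogen each and no other substituent, and C5 is a bare methylene end. At the other end sits a terminal alkene: C9 carries a second methylene group, bonded to the same oxygen, and C7 is a bare methylene end. So C2 and C9 are linked by a tether of three atoms, methylene, oxygen, methylene, and one molecule holds both the diene and the alkene. No carbonyl, cyano or ester group stands on or next to any of these carbons, and the only heteroatom is the ether oxygen, two bonds away from C2 and from C9.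

Reading across to the product, the two ends of the molecule have met in an intramolecular Diels-Alder reaction. Two new carbon-carbon bonds are drawn. C5-C7 joins the two bare methylene ends and closes a six-membered carbon ring of C2, C3, C4, C5, C7 and C9. C2-C9 joins the two carbons that carry the tether and closes a five-membered ring of C2, C9, the two tether methylene carbons and the oxygen. The two rings are fused and share C2 and C9, each of which keeps one hydrogen. The one double bond left in the product joins C3 and C4. Three double bonds go in, one comes out, and both new bonds form in the same step. What remains to ask is how high the barrier of that step stands.

Each number in a solvent rests on single points at the gas-phase geometries, in electronic energy at B3LYP-D3(BJ)/def2-SVP, and is set against the gas phase; the barrier is counted from the minimum at the reactant end of the path; up to 0.5 kcal/mol counts as about the same. For this ring closure the calculation gives a barrier of 17.9 kcal/mol in the gas phase. In the conductor-like model acetonitrile raises the barrier by 0.3 kcal/mol and toluene raises it by 0.2 kcal/mol: both count as about the same as in the gas phase. In SMD acetonitrile lowers the barrier by 0.2 kcal/mol and toluene lowers it by 0.2 kcal/mol: both count as about the same as in the gas phase. The conductor-like model and SMD lie within 0.5 kcal/mol of each other in the barrier, for each solvent. Charges are IAO charges. The labelled atoms are the diene carbons C2, C3, C4 and C5 and the alkene carbons C7 and C9: at them C5-C7 and C2-C9 form, C4-C3 rises to a double bond, and C5-C4, C3-C2 and C7-C9 each drop to a single bond. Signs aside, the labelled atoms bear about as much charge at the transition state as at the reactant end of the path. Take 100 steps computed alike whose labelled atoms bear about as much charge, signs aside, at the transition state: acetonitrile in the conductor-like model lowers the barrier in 51 of them, leaves it about the same in 33 and raises it in 16; this step is among the 33 with about the same barrier; in SMD acetonitrile leaves this step's barrier about the same.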